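What can be read off the structures as drawn? Both reactants are methyl ethers. In `C[O:1][CH2:3][CH3:4]` the oxygen O1 is bonded to C3, which bears the hydrogen H3 and the carbon C4, and C4 is a methyl carbon. In `C[O:1][CH2:3][CH2:4]C=O` everything around O1, C3 and H3 is the same, but C4 carries a formyl group in place of one hydrogen.

Which bonds change? Between reactant and product C3-H3 breaks, C4-H3 forms, and the carbon-carbon bond between C3 and C4 breaks. The product side holds `[CH-:3]=[O+:1]C` in both members, beside `[CH4:4]` in the hydrogen member and `[CH3:4]C=O` in the formyl member. At the transition state C3, C4 and H3 form a three-membered ring, with O1 outside it. The varied group thus sits directly on an atom that takes up one bond and gives up another.

What would one expect from that alone? The forecaster reasoned that C4 would carry excess electron density at the transition state. It reasoned that a bare methyl carbon could not spread such density, while a neighbouring carbonyl group could take it up toward its oxygen. The forecaster thought that this help would be absent in the reactant, where C4 is saturated. It also argued that the carbon-hydrogen bond next to a carbonyl group would be the weaker one, and that this would help the transition state as well. The forecaster therefore expected the formyl member to have the lower barrier, by a clear margin but not an enormous one.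

On the convention used: energies are given in electronic energy at ωB97X-D3/def2-TZVP in the gas phase, unless something else is named, and a barrier is counted from the reactant as the data set optimised it. The energies at ωB97X-D3/def2-TZVP are those of the data set of Grambow, Pattanaik and Green; the set checked for each saddle point that the motion of the imaginary mode fits the bonds that change and reports no path followed down from any of them; bond orders, charges and any energy named at B3LYP-D3(BJ)/def2-SVP are ours, on the data set's geometries. As to which member comes out below, the blind forecast that the formyl member would have the lower barrier holds: the barrier in electronic energy at ωB97X-D3/def2-TZVP in the gas phase (above the reactant as the data set optimised it) for the formyl member, 83.2 kcal/mol, is lower than that for the hydrogen member, 89.1 kcal/mol. On the size of the difference: the blind forecast of 6.0 kcal/mol for the gap by which the formyl member would lie below the other, both barriers taken in electronic energy at ωB97X-D3/def2-TZVP in the gas phase (above the reactant as the data set optimised it), came out 0.1 kcal/mol too large, which counts as a hit. Put as one figure from the calculation, the barrier in electronic energy at ωB97X-D3/def2-TZVP in the gas phase (above the reactant as the data set optimised it) of the formyl member lies 5.9 kcal/mol below that of the hydrogen member.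

How do the two transition states look, bond by bond? The group stands on C4, and the bond between C3 and C4 is asked about at the start. In the optimised structures C3-C4 at the transition state of the formyl member, 2.32 Å, is longer than C4-C3 at the transition state of the hydrogen member, 2.15 Å. For the hydrogen that leaves C3, C3-H3 at the transition state of the formyl member, 1.26 Å, is longer than that bond at the transition state of the hydrogen member, 1.22 Å. Within each member the two bonds to H3 can be set side by side: C3-H3 at the transition state of the hydrogen member, 1.22 Å, is shorter than C4-H3, 1.36 Å, and C4-H3 at the transition state of the formyl member, 1.37 Å, is longer than C3-H3, 1.26 Å. What does not differ is said quickly: the two members are about the same in the C4-H3 distance and the charge on H3, all at the transition state.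

How far has each bond come? Here by bond order is meant the Wiberg bond order in the IAO basis, by charge the IAO charge, at B3LYP-D3(BJ)/def2-SVP on the data set's geometries. For the formyl member at the transition state of the formyl member, C3-C4 is further along than C3-H3, and at the transition state of the formyl member, C4-H3 is less advanced than C3-C4. On the position of each saddle point, the transition state of the hydrogen member is early, whereas the transition state of the formyl member is central.

Where does each step finish in energy? The computed product sides give this: the reaction energy in electronic energy at ωB97X-D3/def2-TZVP in the gas phase (between the two sides as the data set optimised them) for the formyl member, 63.6 kcal/mol, is lower than that for the hydrogen member, 66.2 kcal/mol.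

What charge sits on the two carbons of the ring? On the substituted carbon, the charge on C4 at the transition state of the hydrogen member, -0.50 e, is more negative than that at the transition state of the formyl member, -0.41 e. On its neighbour, the charge on C3 at the transition state of the hydrogen member, -0.18 e, is more negative than that at the transition state of the formyl member, -0.11 e.

Does the charge on C3 go along with the barrier here?

In this pair the lower barrier in electronic energy at ωB97X-D3/def2-TZVP in the gas phase goes with the less negative charge on C3 at the transition state.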